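`C=C/[CH:7]=[N+:4](/C)[O-:9].O=[N+]([O-])/[CH:2]=[CH:6]/C(F)(F)F>>C=C[C@H:7]1[N:4](C)[O:9][C@@H:6](C(F)(F)F)[C@@H:2]1[N+](=O)[O-]`

`C/[CH:7]=[N+:4](/C)[O-:9].O=[N+]([O-])/[CH:2]=[CH:6]/C(F)(F)F>>C[C@H:7]1[N:4](C)[O:9][C@@H:6](C(F)(F)F)[C@@H:2]1[N+](=O)[O-]`

Taken from left to right as drawn, each of the two reactions is a 1,3-dipolar cycloaddition of a nitrone to an alkene.

One group is all that changes between the two structures: the vinyl member carries a vinyl group on C7 where the methyl member carries a methyl group. Left-hand side, both members: two separate molecules. One is the nitrone, with C7 double-bonded to N4, a methyl group on N4, and O9 single-bonded to N4; N4 carries a formal plus charge and O9 a formal minus charge. The other is the alkene, the same molecule in both members, with C2 double-bonded to C6, a nitro group on C2 and a trifluoromethyl group on C6. Right-hand side, both members: one molecule holding a ring of five atoms, running C7, C2, C6, O9, N4 and back to C7. Two bonds form: C7-C2 and O9-C6. C7-N4 drops to a single bond, and C2-C6 drops to a single bond. The formal charges on N4 and O9 are gone on the right-hand side. Now the position of the changed group: it sits directly on C7 on both sides of each reaction, and C7 is itself an atom whose bonds change. On the right-hand side, that carbon is a ring atom bearing the group.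

What is compared throughout is the electronic reaction energy in the gas phase; either member's reaction energy is a difference between the separate, relaxed molecules of the two sides: right-hand side less left-hand side; which member has the lower, that is the more negative, reaction energy is said only for differences above 1.0 kcal/mol; the four numbers rest on the structures optimised at B3LYP-D3(BJ)/def2-SVP.

At M06-2X/def2-TZVP the reaction energy of the vinyl member is -29.7 kcal/mol and that of the methyl member -34.8 kcal/mol; the methyl member's reaction energy is the lower of the two, by 5.1 kcal/mol.

The reaction energies at ωB97M-V/def2-TZVP are -32.1 kcal/mol (the vinyl member) and -36.3 kcal/mol (the methyl member); the two differ by 4.2 kcal/mol, with the methyl member the lower.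

The methyl member's reaction energy less the vinyl member's equals the energy of an exchange on paper, in which the methyl member's reaction runs forwards and the vinyl member's backwards.

The step from M06-2X/def2-TZVP to ωB97M-V/def2-TZVP changes the reaction energy of the vinyl member by -2.4 kcal/mol and that of the methyl member by -1.5 kcal/mol: the difference goes from -5.1 kcal/mol to -4.2 kcal/mol, a change of 0.9 kcal/mol.

From 643 reactions of this class 534 pairs were formed and counted: 0.3 kcal/mol is the median size of a difference's change, 1.7 kcal/mol that of a reaction energy's shift; in eight pairs out of ten the change is 0.6 kcal/mol or less; of 381 pairs with a lower member at M06-2X/def2-TZVP, that member is still the lower at ωB97M-V/def2-TZVP in 357, the other one in none, and the call is too close in 24; this pair is one of the pairs counted for the class.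

Given a further pair from this class, no correction is applied: the difference at M06-2X/def2-TZVP is taken over at ωB97M-V/def2-TZVP, and eight times out of ten that misses by 0.6 kcal/mol or less; the ranking is kept in 357 of 381 ranked pairs; single reaction energies are shifted at least twice as much, 1.7 kcal/mol against 0.3 kcal/mol in the median; the accuracy of either level is not what these counts test.

This pair: a change of 0.9 kcal/mol in the difference, outside the 0.6 kcal/mol that covers eight pairs in ten; the ranking is the same both times: the methyl member lies lower at M06-2X/def2-TZVP and at ωB97M-V/def2-TZVP.

How often such an estimate holds was counted on some computed cases of the class; for further cases it may hold less often.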